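Start with what sits where. One partner is `[CH:3]#[N+:8][NH-:7]`, a chain of three heavy atoms: C3 carries one hydrogen, N8 in the middle carries the formal plus charge, and N7 at the other end carries one hydrogen and the formal minus charge. No carbon group stands on any of the three. The other partner is `CC/[CH:9]=[CH:4]\C`, an alkene with two different ends: C9 bears an ethyl group, C4 bears a methyl group, and each keeps one hydrogen.

The step drawn here, read from left to right, is a 1,3-dipolar cycloaddition of a nitrile imine to an alkene.

The product as drawn, `CC[C@H:9]1[CH:3]=[N:8][NH:7][C@H:4]1C`, is a five-membered ring with two nitrogens side by side. Going round it, the atoms run C9, C3, N8, N7, C4 and back to C9, so the ethyl group and the methyl group stand on neighbouring ring carbons. Two new bonds have to be made: C3-C9 forms, joining the carbon end of the chain to the ethyl-bearing carbon, and N7-C4 forms, joining the nitrogen end to the methyl-bearing carbon. C9-C4 drops to a single bond. C3-N8 is drawn as a triple bond in the starting chain and as a double bond in the ring. N7 keeps its hydrogen, and both formal charges are gone from the drawing of the product.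

That leaves several things open. Where on the path does the transition state lie, and how high is it? Does the path pause anywhere on the way? At what point does each new bond reach the midway mark? How much energy separates the two ends of the path?

A word on the figures that come next: what follows is electronic energy at B3LYP-D3(BJ)/def2-SVP in the gas phase wherever nothing else is named, with each barrier counted from the complex of the two partners. Also, by bond order is meant the Wiberg bond order in the IAO basis.

Follow the atoms from the reactant end. The distances to watch are the two gaps across which the new bonds form, C3-C9 and N7-C4. 2% into the stretch of the path in which the bonds change, the electronic energy at B3LYP-D3(BJ)/def2-SVP in the gas phase stands at 8.0 kcal/mol above the complex of the two partners; C3-C9 is 2.68 Å long (bond order 0.06), N7-C4 is 2.70 Å long (0.05).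

Next, look for the top of the climb. The transition state comes at 30% of the stretch of the path in which the bonds change. Judged by how far the bond changes have come, the transition state is early. How high is that top? The climb comes out as a 12.4 kcal/mol barrier in electronic energy above the complex of the two partners at B3LYP-D3(BJ)/def2-SVP in the gas phase. Beside it stands a 13.8 kcal/mol barrier in electronic energy above the complex of the two partners at ωB97M-V/def2-TZVP//B3LYP-D3(BJ)/def2-SVP in the gas phase.

Does anything interrupt the way across? The path runs in one stage.

Now take the two new bonds one at a time and ask where each reaches its midway mark. C3-C9 is half changed at 46% of the stretch of the path in which the bonds change, and N7-C4 is half changed at 54% of that stretch.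

Look once more at the same two distances, this time on the other side of the top, where the five ring atoms are the thing to watch. 97% into the stretch of the path in which the bonds change, the electronic energy at B3LYP-D3(BJ)/def2-SVP in the gas phase stands at 42.8 kcal/mol below the complex of the two partners; C3-C9 is 1.56 Å long (bond order 0.97), N7-C4 is 1.73 Å long (0.87). At 97% of that stretch the path is not yet at its end: the energy there lies 13.4 kcal/mol above the minimum at the product end of the path. The step has a reaction energy of -56.2 kcal/mol in electronic energy between the minima at the two ends of the path at B3LYP-D3(BJ)/def2-SVP in the gas phase.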